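We start at the reactant end of the path, with both partners on the board and every reacting atom labelled: `[CH2:3]=[NH+:1][CH2-:8].C/[CH:5]=[CH:9]/CO>>C[C@H:5]1[CH2:3][NH:1][CH2:8][C@@H:9]1CO`. The step drawn here, read from left to right, is a 1,3-dipolar cycloaddition of an azomethine ylide to an alkene.

Let us take the left-hand species, `[CH2:3]=[NH+:1][CH2-:8]`, atom by atom. The nitrogen N1 carries a hydrogen and a formal positive charge. It is joined by a double bond to the methylene carbon C3 and by a single bond to C8, which carries the formal negative charge. That makes a chain of three heavy atoms, C3, N1 and C8, with a carbon at each end. The other partner, `C/[CH:5]=[CH:9]/CO`, has its double bond between C5 and C9. C5 bears the methyl group, C9 bears the hydroxymethyl group, and the two groups stand trans across the double bond.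

Now the right-hand side, `C[C@H:5]1[CH2:3][NH:1][CH2:8][C@@H:9]1CO`. Its ring holds five atoms: C5, C3, N1, C8 and C9. The formal charges are gone, the nitrogen keeps its hydrogen, and the methyl and hydroxymethyl groups stay on C5 and C9. Two bonds form, C3-C5 and C8-C9. C3-N1 drops to a single bond, and C5-C9 drops to a single bond.

We need two conventions for the numbers to come. Unless the sentence names something else, read every energy as electronic energy at B3LYP-D3(BJ)/def2-SVP in the gas phase and every barrier as measured from the complex of the two partners. By bond order is meant the Wiberg bond order in the IAO basis, by charge the IAO charge.

The pairs to read on the path are C3 with C5 and C8 with C9, and at 1% of the stretch of the path in which the bonds change, the electronic energy at B3LYP-D3(BJ)/def2-SVP in the gas phase is 4.8 kcal/mol above the complex of the two partners, with C3-C5 at 2.96 Å (bond order 0.05), C8-C9 at 2.92 Å (0.05).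

Where does the transition state lie?

The transition state lies at 40% of the stretch of the path in which the bonds change.

How far have the two forming bonds come there?

The two forming bonds have made 25% of their change in bond order at the transition state, on average: by that measure (under 40% early, over 60% late) it is early; where it lies on the way, in per cent of the stretch, is another measure.

How high is the saddle?

The climb comes out as an 8.2 kcal/mol barrier above the complex of the two partners, in electronic energy at B3LYP-D3(BJ)/def2-SVP in the gas phase. Beside it, the calculation places an 8.1 kcal/mol barrier above the complex of the two partners, in electronic energy at ωB97M-V/def2-TZVP//B3LYP-D3(BJ)/def2-SVP in the gas phase.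

This saddle point is the exo one, with the methyl group on C5 as the reference group, and its reacting atoms C3, N1, C8, C9 and C5 form a ring of five atoms. Along the path the bonds change in one stage.

We walk on along the path and keep our eyes on C3-C5 and C8-C9, and at 100% of the stretch of the path in which the bonds change, the electronic energy at B3LYP-D3(BJ)/def2-SVP in the gas phase is 45.5 kcal/mol below the complex of the two partners, with C3-C5 at 1.75 Å (bond order 0.91), C8-C9 at 1.65 Å (0.94). The path goes on beyond the point at 100% of that stretch: the energy there is still 9.3 kcal/mol above the minimum at the product end of the path. The calculation gives a reaction energy of -54.8 kcal/mol between the minima at the two ends of the path, in electronic energy at B3LYP-D3(BJ)/def2-SVP in the gas phase. For steps of this kind the more reliable ωB97M-V/def2-TZVP puts the reaction energy about 9 kcal/mol lower than B3LYP-D3(BJ)/def2-SVP does, which would make it about -64 kcal/mol for this step.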